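This case starts at the reactant end of the path, with two separate molecules and no bond between them: `[CH:8]#[N+:3][CH2-:5]` and `C/[CH:7]=[N:1]/C`. The step as drawn is `[CH:8]#[N+:3][CH2-:5].C/[CH:7]=[N:1]/C>>C[C@H:7]1[CH:8]=[N:3][CH2:5][N:1]1C`. The step drawn here, read from left to right, is a 1,3-dipolar cycloaddition of a nitrile ylide to an imine.

In the first molecule, N3 stands between two carbons: a triple bond joins it to C8, which carries one hydrogen, and a single bond joins it to C5, a methylene end. N3 is drawn with a plus sign and C5 with a minus sign. In the second molecule, C7 carries a methyl group and one hydrogen and is joined by a double bond to N1, which carries the other methyl group. The product `C[C@H:7]1[CH:8]=[N:3][CH2:5][N:1]1C` holds a five-membered ring of C7, C8, N3, C5 and N1, with the methyl groups on C7 and N1. C8 keeps its hydrogen and is drawn there with a double bond to N3. The new ring thus contains the whole three-atom chain of the first molecule and both reacting atoms of the second. Two bonds form: C8-C7 joins the terminal carbon of the chain to the methyl-bearing carbon, and C5-N1 joins the methylene end to the nitrogen. C7-N1 drops to a single bond.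

Distances and energies along the path come from the calculation. Throughout, what follows is electronic energy at B3LYP-D3(BJ)/def2-SVP in the gas phase wherever nothing else is named, with each barrier counted from the complex of the two partners. By bond order is meant the Wiberg bond order in the IAO basis, by charge the IAO charge.

The atoms to watch are C8 with C7 and C5 with N1. At 25% of the stretch of the path in which the bonds change the electronic energy at B3LYP-D3(BJ)/def2-SVP in the gas phase is 10.2 kcal/mol above the complex of the two partners, with C8-C7 at 2.49 Å (bond order 0.17), C5-N1 at 2.39 Å (0.15).

Where does the transition state lie? The transition state lies at 37% of the stretch of the path in which the bonds change. How high does it stand? The calculation finds an 11.5 kcal/mol barrier in electronic energy above the complex of the two partners at B3LYP-D3(BJ)/def2-SVP in the gas phase. Beside it stands an 11.8 kcal/mol barrier in electronic energy above the complex of the two partners at ωB97M-V/def2-TZVP//B3LYP-D3(BJ)/def2-SVP in the gas phase.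

How far have C8-C7 and C5-N1 come at this saddle point? The two forming bonds have made 27% of their change in bond order at the transition state, on average: by that measure (under 40% early, over 60% late) it is early; where it lies on the way, in per cent of the stretch, is another measure. Do the two bonds change together or one after the other? Along the path C5-N1 and C8-C7 change together. At the transition state, C8-C7 and C5-N1 are about equally far along. Two midpoints can be placed on the path: C8-C7 reaches half of its change at 54% of the stretch of the path in which the bonds change, and C5-N1 reaches half of its change at 54% of that stretch. The path runs in one stage.

Past the saddle point, the same atom pairs are the ones to read: C8 with C7, and C5 with N1. At 73% of the stretch of the path in which the bonds change the electronic energy at B3LYP-D3(BJ)/def2-SVP in the gas phase is 10.6 kcal/mol below the complex of the two partners, with C8-C7 at 1.95 Å (bond order 0.74), C5-N1 at 1.86 Å (0.76).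

Here, the point at 73% of that stretch is not the path's end: its energy stands 43.7 kcal/mol above the minimum at the product end of the path. The whole step has a reaction energy of -54.3 kcal/mol in electronic energy between the minima at the two ends of the path at B3LYP-D3(BJ)/def2-SVP in the gas phase.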